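`[Rh+:4]<-1<-2<-3<-4([O:6]C(=[O:1])C)([N:5](C(c5[cH:3]c6sccc6n5Cc5ccc(cc5)C(C)(C)C)=O)OC)<-[c]5([c]4(C)[c-]3([c]1(C)[c]52C)C)C`

Next to the metal Rh4 stands the amide nitrogen N5, which also bears a methoxy group, and the carbonyl carbon of that amide leads to a pyrrole fused with a thiophene, whose carbon C3 carries H3, while the pyrrole nitrogen holds a benzyl group with a tert-butyl tail, far from the metal: `[Rh+:4]<-1<-2<-3<-4([O:6]C(=[O:1])C)([N:5](C(c5[cH:3]c6sccc6n5Cc5ccc(cc5)C(C)(C)C)=O)OC)<-[c]5([c]4(C)[c-]3([c]1(C)[c]52C)C)C>>[Rh+:4]<-1<-2<-3<-45(<-[O:6]=C([OH:1])C)(<-[c]6(C)[c]1(C)[c]2([c-]4([c]63C)C)C)[c:3]1c2sccc2n(c1C(=O)[N:5]5OC)Cc1ccc(cc1)C(C)(C)C`. At the start Rh4 holds pentamethylcyclopentadienyl and acetate. Behind the geometries and energies stands OrbMol v2 (a neural network potential). By the drawing, Rh4-C3 and H3-O1 form, and C3-H3 breaks. The step is a carbon-hydrogen cleavage at rhodium in which a bound carboxylate takes the hydrogen. In the drawing of the end, a new ring runs through Rh4, C3, the neighbouring pyrrole carbon, the amide carbonyl carbon and N5, and acetic acid stays on the metal through O6.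

The drawing leaves several matters open. What charge does the whole complex carry? The charges drawn on the metal and on its ring cancel, and the complex is neutral. Does C3 already reach the metal before the step begins? At the start C3 touches Rh4, although the drawing gives no bond. Which form of the carboxylate serves as the reference? The start is the form with one carboxylate arm free, and the cost of getting there from the chelate is not counted.

What shape does the path take across its points? Rh4-C3 runs from 2.40 Å at the start to 2.18 Å at the transition state and to 2.05 Å at the end. At the start C3-H3 is 1.08 Å, at the saddle point 1.37 Å. H3-O1 passes from 1.25 Å in the transition structure to 1.00 Å at the end. The angle C3-H3-O1 measures 176° at the transition state. O6 stays on the metal throughout: Rh4-O6 is 2.13 Å at the saddle, against 2.09 Å at the start and 2.19 Å at the end. The angle N5-Rh4-C3 moves from 77° in the transition structure to 77° at the end, and the angle O6-Rh4-C3 is 96° at the saddle.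

What energies does this path carry? OrbMol v2 approximates ωB97M-V/def2-TZVPD, and a small network trained at this level on like steps corrected its electronic energies. The count follows the path from minimum to minimum through the saddle point. Gas-phase electronic energy is meant, measured from the first minimum. On this scale the step crosses a 13.8 kcal/mol barrier. The barrier belongs to one initial conformer. The second minimum sits 8.6 kcal/mol above the first. Electronic energies hold no zero-point energy, while a hydrogen moves in this step. Just this step of the cycle was computed.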